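Which bonds are new in this step, and what sits at the atoms that react? Start with the drawing, `C1CC1[N+:3](=[CH2:5])[O-:6].N#CC[CH:4]=[CH2:7]>>N#CC[C@H:4]1[O:6][N:3](C2CC2)[CH2:5][CH2:7]1`, and with the groups at its labelled atoms. The step drawn here, read from left to right, is a 1,3-dipolar cycloaddition of a nitrone to an alkene. On the left, the nitrone `[CH2:5]=[N+:3]([O-:6])C1CC1` carries a cyclopropyl ring on N3, a positively charged nitrogen. N3 is double-bonded to C5, a methylene end, and also bonded to O6, which has the formal negative charge. The alkene `[CH2:7]=[CH:4]CC#N` has a methylene end at C7; its other alkene carbon, C4, has one hydrogen and a cyanomethyl group, a methylene link that ends in a cyano group. On the right stands `N#CC[C@@H:4]1[CH2:7][CH2:5][N:3](C2CC2)[O:6]1`, one molecule with a ring of five atoms, in the order O6, N3, C5, C7, C4. Two bonds form: C5-C7 joins the two methylene ends, and O6-C4 joins the oxygen to the other alkene carbon. C5-N3 drops to a single bond, and C7-C4 drops to a single bond. No pair of bonded atoms is parted altogether. N3 and O6 are neutral in the product. C4 is a stereocentre there, drawn with one defined configuration. Reaction energies are differences between the separate, relaxed molecules of the two sides; the comparison is of electronic energies in the gas phase; the geometries come from B3LYP-D3(BJ)/def2-SVP and stay the same at both levels. From B3LYP/def2-SVP to B3LYP-D3(BJ)/def2-SVP this step's reaction energy goes from -27.2 kcal/mol to -33.7 kcal/mol, a shift of -6.5 kcal/mol. Within the class, over 482 counted steps, the shift has its median at -7.4 kcal/mol; -9.0 kcal/mol to -6.1 kcal/mol holds eight of ten; this step is among those counted and lies inside that span. For a further step in this class, the reaction energy at B3LYP-D3(BJ)/def2-SVP is estimated as the one at B3LYP/def2-SVP less 7.4 kcal/mol, allowing 1.6 kcal/mol (how far the span above reaches from its median); that margin is on the change of level alone. This step by the rule: -27.2 kcal/mol less 7.4 kcal/mol comes to -34.6 kcal/mol; at B3LYP-D3(BJ)/def2-SVP the calculation gives -33.7 kcal/mol, 0.9 kcal/mol away, inside the margin.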